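Bonds to watch in `C[C@@:1]12CC[C@@H:5]([O:9]1)[CH2:4]2>>C[C:1](CC[CH:5]=[CH2:4])=[O:9]`: C1-C4 and C5-O9 break, while C4-C5 and C1-O9 each rise to a double bond. The bonds that change in this step: a carbon-carbon bond breaks, a carbon-oxygen bond breaks, a carbon-carbon single bond becomes a double bond and a carbon-oxygen single bond becomes a double bond; the members of its class, steps that start from one molecule, drawn from two public data sets and recomputed here, share this pattern. Membership goes by the changing bonds and by which of them share an atom, not by what else the molecule bears; the largest member has 9 non-hydrogen atoms.

The reactant is a small bicyclic ether with six ring atoms, and its two bridgeheads are C1 and C5. Three bridges link them: O9 alone, C4 alone, and a chain of two methylene carbons. C1 carries a methyl group and no hydrogen. C5 carries one hydrogen. C4 is a methylene carbon with two hydrogens, and O9 has C1 and C5 as its two neighbours. The drawing holds one four-membered ring, running C1, C4, C5, O9, and two five-membered rings, one through O9 and one through C4. In the four-membered ring, C1-C4 and C5-O9 are opposite sides, and C4-C5 and C1-O9 are the other pair. At the saddle point the reacting atoms form a ring of four atoms.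

The product is an open-chain ketone with a terminal alkene. C1 is now the carbonyl carbon, bearing the methyl group and the chain, and O9 is the carbonyl oxygen. C5 is an alkene carbon with one hydrogen and the chain, and C4 is the methylene end of the alkene. No ring remains.

In this class one molecule passes through the saddle point; its barriers here are measured from the minimum at the reactant end of the path, at B3LYP-D3(BJ)/def2-SVP, on that level's own geometries and harmonic frequencies, the gas ideal at 1 atm, 298.15 K. From electronic to Gibbs free energy a barrier adds three changes: zero-point energy, thermal enthalpy, and entropy times minus the temperature. This step's barrier: 52.6 kcal/mol in electronic energy, 48.4 kcal/mol in free energy; the correction is -4.2 kcal/mol. -1.2 kcal/mol is the entropy term by itself: translation and nearly all rotation of the single molecule carry through to the saddle point unchanged. Four in five of 90 counted steps of the class show a correction from -4.6 kcal/mol to -2.7 kcal/mol, median -3.5 kcal/mol; this step's correction lies inside that range. An estimate for a further step of the class: its electronic barrier with 3.5 kcal/mol taken off, give or take 1.1 kcal/mol; at least four counted steps in five bear that out. Applied here the rule yields 49.1 kcal/mol, the calculation 48.4 kcal/mol; that leaves 0.7 kcal/mol, which is inside the margin.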